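Question: which bonds change in the step `C1COC([c:6]2[n:5][n:3][cH:8][n:11][n:4]2)O1.C[C:9]#[CH:7]>>C[C:9]1=[CH:7][C@:6]2(C3OCCO3)[N:5]=[N:3][C@H:8]1[N:11]=[N:4]2`, and how large is its barrier?

The six-membered ring of `[cH:8]1[n:3][n:5][c:6](C2OCCO2)[n:4][n:11]1` holds four nitrogens and two carbons, and its reacting carbons, C6 and C8, are separated on each side by two nitrogens. C6 bears a five-membered cyclic acetal, attached through the carbon between its two oxygens, and C8 bears a hydrogen. In `[CH:7]#[C:9]C`, C9 bears a methyl group and C7 a hydrogen. As drawn, from left to right, this step is a Diels-Alder reaction of an azine with an alkyne. Two bonds form: C8-C9 joins the ring carbon bearing hydrogen to the alkyne carbon bearing methyl, and C6-C7 joins the ring carbon bearing the acetal to the alkyne carbon bearing hydrogen. C9-C7 drops to a double bond. In the azine ring, C8-N11, C8-N3, N4-C6 and N5-C6 drop to single bonds, and N3-N5 and N11-N4 rise to double bonds. The new skeleton is bicyclic, with three two-atom bridges between the bridgehead carbons C6 and C8.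

On geometries from B3LYP-D3(BJ)/def2-SVP throughout: electronic energies in the gas phase, with barriers from the separated molecules. Between B3LYP-D3(BJ)/def2-SVP and B3LYP-D3(BJ)/def2-TZVP this step's barrier moves by +3.7 kcal/mol: from 10.9 kcal/mol to 14.6 kcal/mol. In its class the 182 steps computed alike have a median move of +3.0 kcal/mol; eight of ten are found in the span from +2.5 kcal/mol to +4.0 kcal/mol: this step lies inside that span. For a next step computed alike, put the B3LYP-D3(BJ)/def2-TZVP barrier at the B3LYP-D3(BJ)/def2-SVP barrier plus the class's median, allowance 1.0 kcal/mol: of the steps counted, eight of ten or more bear that out. Left as it stands, this step's 10.9 kcal/mol at B3LYP-D3(BJ)/def2-SVP lies 3.7 kcal/mol from its barrier at B3LYP-D3(BJ)/def2-TZVP; adding the median gives 13.9 kcal/mol and leaves 0.7 kcal/mol: within the allowance. This step is itself among the 182 steps counted.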